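What changes between the two sides of this step, and what margin do I keep on the next one of its kind?

Start from the drawing, `C[C:5](C)=[O+:7][O-:3].CCOC(=O)C[SH:8]>>CCOC(=O)C[S:8][C:5](C)(C)[O:7][OH:3]`: two methyl groups sit on C5, and on S8 sits a methylene group whose other neighbour is the carbonyl carbon of an ethyl ester group. As drawn, from left to right, this step is an addition of the S-H bond of a single thiol molecule across a carbonyl oxide, computed in the gas phase.

Two molecules stand on the left. The carbonyl oxide is built on a chain of three heavy atoms, C5, O7 and O3: C5 is double-bonded to O7, O7 bears a formal positive charge, and O3, at the end of the chain, bears a formal negative charge. In the thiol, S8 has H8 as its second neighbour. One molecule stands on the right, a hydroperoxide with a thioether sulfur. The new bond C5-S8 joins the two partners, and C5 has four neighbours on this side: the two methyl groups, S8 and O7. The other new bond is O3-H8, which closes the oxygen chain as a hydroperoxide group. S8-H8 breaks, and H8 passes from S8 to O3. C5-O7 drops to a single bond. Both formal charges are gone from the product as drawn.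

The geometries come from B3LYP-D3(BJ)/def2-SVP and stay the same at both levels; each reaction energy is taken between the separate, relaxed molecules of the two sides; electronic energies in the gas phase are used throughout. For this step the calculation gives a reaction energy of -48.7 kcal/mol at M06-2X/def2-TZVP and of -47.5 kcal/mol at ωB97M-V/def2-TZVP; the shift is +1.2 kcal/mol. In this class, with 92 steps counted, the shift has a median of +0.9 kcal/mol, eight of ten from +0.7 kcal/mol to +1.2 kcal/mol; this step, one of those counted, lies at the upper end of that span. Given a further step of the class, the class's rule gives that step's reaction energy at ωB97M-V/def2-TZVP as the one at M06-2X/def2-TZVP plus 0.9 kcal/mol, allowing 0.3 kcal/mol, as far as that span reaches from the median; such a margin covers the move from one level to the other and says nothing of the error left at the second. Worked on this step, -48.7 kcal/mol plus 0.9 kcal/mol makes -47.8 kcal/mol; the value computed at ωB97M-V/def2-TZVP is -47.5 kcal/mol, 0.3 kcal/mol away, inside the margin; without the median shift the two values lie 1.2 kcal/mol apart.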